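Bonds to make and break in `CO[c:8]1nc[cH:3][n:6][n:2]1.CC(=O)OCC[C:7]#[CH:5]>>CO[c:8]1nc[cH:3][cH:5][c:7]1CCOC(C)=O.[N:6]#[N:2]`: C8-C7 and C3-C5 are new on the product side, C8-N2 and N6-C3 are gone. The step drawn here, read from left to right, is a Diels-Alder reaction of a triazine or pyridazine with an alkyne in which dinitrogen leaves in the same kinetic step. From the saddle point the path followed at this level leads down to the aromatic ring and dinitrogen and passes the bicyclic adduct's geometry without stopping at a minimum.

Left side, the triazine: a six-membered ring of three nitrogens and three carbons, in which two of the nitrogens are neighbours and the third stands between two ring carbons. C8 and C3 lie across the ring from each other, with two atoms on either path between them. One path holds N2 and N6; the other holds the third nitrogen and the unlabelled ring carbon. C8 carries a methoxy group and has N2 and the third nitrogen as its ring neighbours. C3 carries a hydrogen and is bonded to N6.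

Other partner: a terminal alkyne, with its triple bond between C7 and C5. C5 is the end carbon and carries a hydrogen. C7 carries a two-carbon chain, and the chain's end carbon is bonded to the oxygen of an acetate ester.

Right side, two molecules. One is a pyridine, a six-membered ring of one nitrogen and five carbons. In it, C7-C5 is a ring bond, methoxy-bearing C8 stands next to chain-bearing C7, and C3 and C5, each with its hydrogen, are neighbours. The other molecule is dinitrogen, with N2 and N6 joined by a triple bond.

The two levels differ in how the energy is computed, not in the structures: the geometries are those of B3LYP-D3(BJ)/def2-SVP; each reaction energy is taken between the separate, relaxed molecules of the two sides; the energies are electronic, in the gas phase. For this step the calculation gives a reaction energy of -100.0 kcal/mol at B3LYP-D3(BJ)/def2-SVP and of -101.1 kcal/mol at ωB97M-V/def2-TZVP: the reaction energy shifts by -1.1 kcal/mol. Over 296 counted steps of this class, the shift has a median of -1.8 kcal/mol, eight of ten from -2.9 kcal/mol to -1.0 kcal/mol; this step is among those counted and lies inside that span. For a further step in this class, its reaction energy at B3LYP-D3(BJ)/def2-SVP less 1.8 kcal/mol stands for the one at ωB97M-V/def2-TZVP, give or take 1.1 kcal/mol (how far that span reaches from its median); the margin tells how well the one level can stand in for the other in this class, not how accurate either is; a margin of more than half the median (1.1 kcal/mol on 1.8 kcal/mol) leaves the sign of the shift settled in eight cases of ten and its size open between -2.9 kcal/mol and -1.0 kcal/mol: what carries over is which way, not how far. Applied to this step, the rule turns -100.0 kcal/mol into -101.8 kcal/mol (less 1.8 kcal/mol); the value computed at ωB97M-V/def2-TZVP is -101.1 kcal/mol; the two values lie 0.7 kcal/mol apart, inside the margin; taken over unchanged, the value at B3LYP-D3(BJ)/def2-SVP would lie 1.1 kcal/mol from the one at ωB97M-V/def2-TZVP.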